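A: Faced with `CC[C:9](=[O:2])/[CH:4]=[C:6](/C)[O:1][C:3](=O)OC(C)C>>CC/[C:9]([O:2][C:3](=O)OC(C)C)=[CH:4]/[C:6](C)=[O:1]`, the forecaster pictured a cyclic transition state running through O2, C9, C4, C6, O1 and C3.

B: What is the step, as drawn?

A: The step drawn here, read from left to right, is a 1,5-shift of an acyl group between the two oxygens of an enol ester of a 1,3-dicarbonyl compound.

B: Read the two ends for me.

A: On the left the group that moves stands on O1, and O1 is bonded to C6, the carbon that bears the methyl group. On the right it stands on O2, and O2 is bonded to C9, the carbon that bears the ethyl group. The two oxygens are linked through C9, C4 and C6. C3 is the carbonyl carbon of the moving group, and it also carries an isopropoxy group. O2-C3 forms and O1-C3 breaks. C9-C4 and C6-O1 each rise to a double bond, while O2-C9 and C4-C6 each drop to a single bond. Both ends keep one carbon-carbon double bond and one carbon-oxygen double bond in the chain.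

B: What did the forecaster make of those two ends?

A: The forecaster judged them nearly equivalent. It reasoned that the extra carbon on the ethyl side would have little electronic consequence. The transition state should then sit in the middle, central on the path between the two ends.

B: And the distances at that point?

A: It expected O1-C3 and O2-C3 to be stretched to almost equal length, with the breaking bond marginally the longer one. It mistakenly pictured C3 at that moment as close to pentacoordinate, though C3 is only tetracoordinate even with both O1 and O2 attached.

B: What of the height of the barrier?

A: The forecaster thought the isopropoxy group would donate into the carbonyl. That should make C3 somewhat less electrophilic than a simple acyl carbon and raise the barrier slightly. The forecaster expected the favourable cyclic geometry to keep the climb in check.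

B: Then to the calculation, bond by bond. Where does the breaking bond begin?

A: The path begins with an O1-C3 distance of 1.39 Å at the reactant end of the path. Next comes an O1-C3 distance of 1.74 Å at the transition state. The forecast of 1.97 Å for O1-C3 was 0.23 Å too long.

B: And the forming bond, on the other side of C3?

A: The optimised transition state has an O2-C3 distance of 1.75 Å. The forecast of 1.93 Å for O2-C3 was 0.18 Å too long. The path ends with an O2-C3 distance of 1.39 Å at the product end of the path.

B: How do the two bonds to C3 stand beside each other at the saddle point?

A: O2-C3 at the transition state, 1.75 Å, and O1-C3, 1.74 Å, are about the same.

B: Now the energies. How does the step sit overall, and how high is the climb?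

A: What follows is enthalpy at PBE0-D3(BJ)/def2-SVP on geometries from B3LYP-D3(BJ)/def2-SVP in the gas phase wherever nothing else is named, with each barrier counted from the minimum at the reactant end of the path. The step comes with a 0.8 kcal/mol reaction energy in enthalpy between the minima at the two ends of the path at PBE0-D3(BJ)/def2-SVP//B3LYP-D3(BJ)/def2-SVP in the gas phase. The climb comes out as a 14.6 kcal/mol barrier in enthalpy above the minimum at the reactant end of the path at PBE0-D3(BJ)/def2-SVP//B3LYP-D3(BJ)/def2-SVP in the gas phase. The blind forecast of 23.0 kcal/mol for the barrier in enthalpy above the minimum at the reactant end of the path at PBE0-D3(BJ)/def2-SVP//B3LYP-D3(BJ)/def2-SVP in the gas phase was 8.4 kcal/mol too high.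

B: What do the bonds look like at the top of that climb?

A: By bond order is meant the Wiberg bond order in the IAO basis, by charge the IAO charge, at B3LYP-D3(BJ)/def2-SVP. The two bonds to C3 appear as O1-C3 with a bond order of 0.45 at the transition state and O2-C3 with a bond order of 0.45. The carbon chain shows C9-C4 with a bond order of 1.36 and C4-C6 with a bond order of 1.35. The carbon-oxygen bonds at the ends of the chain show C6-O1 with a bond order of 1.39 and O2-C9 with a bond order of 1.39.

B: And where does the charge sit?

A: The carbonyl oxygen of the reactant has a charge of -0.44 e on O2 at the reactant end of the path, set beside a charge of -0.40 e on O2 at the transition state. The enol oxygen has a charge of -0.35 e on O1 at the reactant end of the path, set beside a charge of -0.40 e on O1 at the transition state. For the carbon between them the two values are a charge of 0.67 e on C3 at the reactant end of the path and a charge of 0.67 e on C3 at the transition state.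

B: How does the path run, and how far have the bonds come at its saddle point?

A: The path runs in one stage. Along the path O1-C3 and O2-C3 change together. O1-C3 stands at 52% of its change in bond order at the transition state, and O2-C3 stands at 47% of its change in bond order. On average the two forming and breaking bonds stand at 50% of their change in bond order. The blind forecast that the transition state would be central holds: the saddle point is central.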